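The bonds to be made and broken stand in `C/[N:3]=[N+:4](/[O-:1])[CH2:2]C>>C/[N:3]=[N:4]/[O:1][CH2:2]C`: C2-O1 has to form and C2-N4 has to break. The steps of one class all share one pattern of changing bonds between the same elements; in this step a carbon-oxygen bond forms and a carbon-nitrogen bond breaks; the members are steps that start from one molecule, taken from a public data set and computed anew. Membership goes by the changing bonds and by which of them share an atom, not by what else the molecule bears; the largest member has 10 non-hydrogen atoms. What are you looking at on the left? An azoxy compound, with a chain of three atoms: O1, N4 and N3. N4 is the centre of that chain: it carries the formal positive charge, a single bond to O1, a double bond to N3, and the ethyl group through C2. O1 is bound to N4 alone and carries the formal negative charge. N3 bears a methyl group. And the reacting carbon? C2 is the methylene end of the ethyl group: it bears two hydrogens, a methyl group, and N4 as its fourth partner. Which atom does C2 take up? O1, the neighbour of N4, so the carbon leaves one atom for the next one along the chain. What is new on the right? An ethoxy group: O1 now bears C2 and N4, N4 has O1 and N3 as its two partners, and neither atom carries a formal charge. At the saddle point three of the four labelled atoms form a ring, and the other labelled atom lies outside it. Electronic energies in the gas phase, barriers from the minimum at the reactant end of the path; both levels on geometries from B3LYP-D3(BJ)/def2-SVP. At B3LYP-D3(BJ)/def2-SVP this step's barrier is 62.7 kcal/mol, at ωB97M-V/def2-TZVP 61.4 kcal/mol: a move by -1.3 kcal/mol. Eight of ten of the 145 steps of its class computed alike show a move between -2.4 kcal/mol and +2.8 kcal/mol, with a median of +0.6 kcal/mol: this step lies inside that span. The class's median move, +0.6 kcal/mol, is smaller than the allowance, so it is the allowance that counts; for a next step computed alike expect the barrier at ωB97M-V/def2-TZVP within 3.0 kcal/mol of its barrier at B3LYP-D3(BJ)/def2-SVP plus the class's median: it held in eight of ten or more of these steps. Left as it stands, this step's 62.7 kcal/mol at B3LYP-D3(BJ)/def2-SVP lies 1.3 kcal/mol from its barrier at ωB97M-V/def2-TZVP; once the median is added the distance is 1.9 kcal/mol (the sum: 63.3 kcal/mol): within the allowance; for this one step adding the median widens the miss. This step belongs to the 145 steps counted.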